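`CC(C)(c1ccccc1F)[C:4]#[CH:1].C[S:6][OH:8]`

The bonds at stake are C1-H8 and C4-S6, which form, and O8-H8, which breaks, in `CC(C)(c1ccccc1F)[C:4]#[CH:1].C[S:6][OH:8]>>CC(C)(c1ccccc1F)[C:4](=[CH2:1])[S@@:6](C)=[O:8]`.

I read the drawing from the alkyne end. C1 is the terminal carbon of the triple bond and carries one hydrogen. C4 is the inner carbon, joined to a quaternary carbon that bears two methyl groups and a fluorophenyl ring. On the other molecule, S6 carries a methyl group and O8, and O8 carries H8. So H8 passes from O8 to C1, and S6 ends up on C4. C1-C4 drops to a double bond, and C1 becomes a methylene end. Sulfur keeps its methyl group and O8, which is now joined to it by a double bond. The quaternary carbon and the ring take no part in any bond change as drawn.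

As drawn, from left to right, this step is a syn addition of a sulfenic acid to an alkyne over five centres, giving the vinyl sulfoxide.

The saddle point and the minima on both sides were optimised at B3LYP-D3(BJ)/def2-SVP, and every other level named below is a single point on those geometries. Anyone planning a route through this vinyl sulfoxide wants a height for the step. How high is the barrier at the geometry's own level? What does each of the other levels do to that figure? And how large is the reaction energy at each of them?

Here the level is B3LYP-D3(BJ)/def2-SVP in the gas phase, energies are told in electronic energy and a barrier is measured from the separated molecules, save where something else is named.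

Start with a change of basis set alone: going from B3LYP-D3(BJ)/def2-SVP to B3LYP-D3(BJ)/6-31G(d)//B3LYP-D3(BJ)/def2-SVP, in electronic energy in the gas phase, moves the barrier, counted from the separated molecules, by 0.6 kcal/mol: the two values count as about the same. Now take a new functional on that same basis set: going from B3LYP-D3(BJ)/def2-SVP to M06-2X/6-31G(d)//B3LYP-D3(BJ)/def2-SVP, in electronic energy in the gas phase, raises the barrier, counted from the separated molecules, by 6.1 kcal/mol. Keep that functional and change the basis set: going from B3LYP-D3(BJ)/def2-SVP to M06-2X/def2-TZVP//B3LYP-D3(BJ)/def2-SVP, in electronic energy in the gas phase, raises the barrier, counted from the separated molecules, by 7.3 kcal/mol. Two further functionals remain, each on that same basis set. For the first of them, going from B3LYP-D3(BJ)/def2-SVP to ωB97M-V/def2-TZVP//B3LYP-D3(BJ)/def2-SVP, in electronic energy in the gas phase, raises the barrier, counted from the separated molecules, by 6.6 kcal/mol. For the second, going from B3LYP-D3(BJ)/def2-SVP to ωB97X-D/def2-TZVP//B3LYP-D3(BJ)/def2-SVP, in electronic energy in the gas phase, raises the barrier, counted from the separated molecules, by 7.2 kcal/mol.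

For a chemist who wants the heights themselves, with the saddle point and the minima on both sides kept as optimised at B3LYP-D3(BJ)/def2-SVP, the barrier in electronic energy above the separated molecules in the gas phase comes to 6.1 kcal/mol at B3LYP-D3(BJ)/def2-SVP, 6.7 kcal/mol at B3LYP-D3(BJ)/6-31G(d), 12.2 kcal/mol at M06-2X/6-31G(d), 13.4 kcal/mol at M06-2X/def2-TZVP, 12.7 kcal/mol at ωB97M-V/def2-TZVP and 13.3 kcal/mol at ωB97X-D/def2-TZVP.

What about the two ends of the step, the starting pair on one side and the vinyl sulfoxide on the other? The geometry's own level comes first, with a reaction energy that comes to -26.6 kcal/mol between the separate, relaxed molecules of the two sides, in electronic energy at B3LYP-D3(BJ)/def2-SVP in the gas phase. The change of basis set alone brings a reaction energy that comes to -30.8 kcal/mol between the separate, relaxed molecules of the two sides, in electronic energy at B3LYP-D3(BJ)/6-31G(d)//B3LYP-D3(BJ)/def2-SVP in the gas phase. The next functional on that basis set gives a reaction energy that comes to -25.7 kcal/mol between the separate, relaxed molecules of the two sides, in electronic energy at M06-2X/6-31G(d)//B3LYP-D3(BJ)/def2-SVP in the gas phase. Its partner level on the other basis set shows a reaction energy that comes to -27.4 kcal/mol between the separate, relaxed molecules of the two sides, in electronic energy at M06-2X/def2-TZVP//B3LYP-D3(BJ)/def2-SVP in the gas phase. The remaining two levels give a reaction energy that comes to -30.2 kcal/mol between the separate, relaxed molecules of the two sides, in electronic energy at ωB97M-V/def2-TZVP//B3LYP-D3(BJ)/def2-SVP in the gas phase and a reaction energy that comes to -31.2 kcal/mol between the separate, relaxed molecules of the two sides, in electronic energy at ωB97X-D/def2-TZVP//B3LYP-D3(BJ)/def2-SVP in the gas phase.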